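Structures first: `C[C:5]([O:2][C:1](=[O:4])N(c1ccc(cc1)C(=O)N[C@@H](c1ccccc1)C)C)([CH3:6])C>>c1cc(ccc1C(=O)N[C@H](C)c1ccccc1)N(C)[C:1]([OH:4])=[O:2].C[C:5](=[CH2:6])C`. The reaction is a loss of isobutene from a tert-butyl carbamate. The forecaster thought at once of one concerted act.

Before going on, I read the drawing for myself. C1 is the carbonyl carbon of the carbamate. It bears O4, O2 and a nitrogen. That nitrogen carries a methyl group and an aryl ring. O2 is bonded to C5, the central carbon of the tert-butyl group. C6 is one of the methyl carbons on C5, and H6 sits on C6. On the product side, the former H6 sits on O4, and C5 and C6 belong to isobutene. Three drawn bonds are made or lost: O4-H6 forms, O2-C5 breaks, C6-H6 breaks. C1-O4 falls to a single bond. C1-O2 turns into a double bond. C5-C6 turns into a double bond.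

Now back to the forecaster's reasoning. The forecaster reasoned that the transition state would be strongly asynchronous, with ion-pair character. It reasoned that O2-C5 would stretch well ahead of the proton transfer. C5 should then carry tertiary carbocation character, and the carbamate unit should carry the negative charge. H6 should move across late, as a fairly acidic proton beside a cationic centre. The forecaster argued that the nitrogen lone pair would feed the carbonyl and make O4 more basic. That should lower the barrier a little. It thought the aryl ring would compete for that lone pair, and it thought the para amide group would weaken the donation further. The forecaster judged that a slightly better leaving fragment would roughly offset this. In the gas phase nothing should stabilise the separated charges, and the forecaster concluded that this would weigh on the barrier. The forecaster pictured O2-C5 as a nearly broken bond in a cation-like transition state. It pictured H6 as shared between C6 and O4.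

I take the energy next, and I fix the terms for it. The zero is the minimum at the start of the path, with gas-phase electronic energy. The source of coordinates and energies is OrbMol v2, which is a neural network potential. The potential aims to copy ωB97M-V/def2-TZVPD. A small network taught on like steps at the potential's target DFT level adjusted the electronic energies and left the geometries unchanged.

The climb comes out as a 42.3 kcal/mol barrier. The blind forecast of 38.5 kcal/mol for the barrier lies 3.8 kcal/mol under the calculated value. The step as drawn carries an energy of reaction of 10.8 kcal/mol, between the two end minima, the products staying together as one complex. The path was traced from a single starting conformer.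

Geometry now, one bond at a time. The computation yields O2-C5 of length 1.46 Å at the path's reactant end beside a C6-H6 separation of 1.09 Å at the start of the path. One more term before I judge how far each bond has changed: Wiberg bond orders stem from GFN2-xTB.

I start with the carbon that gives up its hydrogen. The computed structure shows a C6-H6 length of 1.26 Å at the transition state and a bond order of 0.53 for C6-H6. Around the carbamate carbon and in the isobutene unit, I read a bond order of 1.35 for C1-O4, a bond order of 1.42 for C1-O2 and a bond order of 1.35 for C5-C6.

Next, the bond on O4. The product carries O4-H6 at 0.98 Å at the path's end. The saddle point itself shows a bond order of 0.29 for O4-H6 in the transition state and O4-H6 at 1.38 Å in the transition state. The guess of 1.30 Å for O4-H6 is 0.08 Å shorter than the calculated value.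

That leaves the bond to C5. Here I find a bond order of 0.23 for O2-C5 and O2-C5 at 2.14 Å in the transition structure. The forecast of 2.25 Å for O2-C5 is 0.11 Å longer than the calculated value. Electronic energies include no zero-point energy, and a hydrogen moves in this step.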